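Which bonds change in `C/[N:6]=[N+:4](\C)[N-:3]C(=O)C(F)(F)F.CO/[CH:2]=[CH:1]/C>>CO[C@H:2]1[N:6](C)[N:4](C)[N:3](C(=O)C(F)(F)F)[C@@H:1]1C`, what sits at the reacting atoms, and what barrier does the calculation give for this step? The step drawn here, read from left to right, is a 1,3-dipolar cycloaddition of an azimine to an alkene.

Two bonds have to be made: N6-C2 forms and N3-C1 forms. None has to be broken outright: N6-N4 drops to a single bond, and C2-C1 drops to a single bond.

The azimine `C/[N:6]=[N+:4](\C)[N-:3]C(=O)C(F)(F)F` is an open chain of three nitrogens. N6 carries a methyl group and is joined by a double bond to N4, the middle nitrogen, which carries the second methyl group and a formal positive charge. N4 is singly bonded to N3, which carries a formal negative charge and a trifluoroacetyl group: a carbonyl carbon attached to N3, with a trifluoromethyl group beyond it. As drawn, the two methyl groups stand cis across N6-N4. The two ends of the chain, N6 and N3, are the atoms that take up the new bonds.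

In the alkene `C/[CH:1]=[CH:2]/OC`, C2 carries a methoxy group and one hydrogen, and C1 carries a methyl group and one hydrogen. These two groups stand trans across C2-C1 as drawn. The pairing is also fixed by the drawing: N6 joins the methoxy-bearing C2, and N3, with its trifluoroacetyl group, joins the methyl-bearing C1.

The product `CO[C@@H:2]1[C@@H:1](C)[N:3](C(=O)C(F)(F)F)[N:4](C)[N:6]1C` holds a new saturated five-membered ring of three nitrogens in a row and two carbons, and it has no formal charges. N6 now bears C2, and N3 now bears C1. C2 and C1 are stereocentres as drawn.

Barriers from the separated molecules, in electronic energy, in the gas phase, on geometries optimised at B3LYP-D3(BJ)/def2-SVP. This step's numbers are for its exo transition state. Endo and exo go by the alkene's methyl group here, and not by its ether group. Between B3LYP/def2-SVP and B3LYP-D3(BJ)/def2-SVP this step's barrier moves by -11.1 kcal/mol: from 17.5 kcal/mol to 6.4 kcal/mol. Over 154 steps of the class, computed alike, that change has a median of -10.3 kcal/mol; its middle eight tenths run from -11.6 kcal/mol to -8.5 kcal/mol: this step lies inside that span. For a next step of this class computed alike: add the class's median to the barrier at B3LYP/def2-SVP and allow for 1.8 kcal/mol: so near the sum came to the barrier at B3LYP-D3(BJ)/def2-SVP in eight of ten or more of these steps. On this step itself 17.5 kcal/mol with the median added gives 7.2 kcal/mol, 0.8 kcal/mol from the 6.4 kcal/mol at B3LYP-D3(BJ)/def2-SVP: within that allowance. With the geometries unchanged, a better level, ωB97M-V/def2-TZVP, gives this step a barrier of 15.5 kcal/mol.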